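In `C[Si](C)(C)C/[CH:4]=[CH:2]/[CH2:3][S@:5](C)=[O:7]>>C[Si](C)(C)C[C@@H:4]([O:7][S:5]C)[CH:2]=[CH2:3]`, C4-O7 has to be made and C3-S5 has to be broken. The step drawn here, read from left to right, is a [2,3]-sigmatropic rearrangement of an allylic sulfoxide or selenoxide (the Mislow-Evans type). The reactant `C[S@:5](=[O:7])[CH2:3]/[CH:2]=[CH:4]/C[Si](C)(C)C` is an allylic sulfoxide: S5 carries one methyl group, the oxygen O7 and the methylene carbon C3, and it is a stereocentre as drawn. C3 is bonded to C2, and C2 is joined by a double bond, drawn trans, to C4. Each of C2 and C4 bears one hydrogen. C4 also bears a trimethylsilylmethyl group: a methylene carbon joined to a silicon atom that carries three methyl groups. This group stands at the atom where the new bond to oxygen is made, and silicon keeps its four carbons throughout the step as drawn. Read along the skeleton, the reacting atoms form an open chain of five, from O7 through S5, C3 and C2 to C4, and the two ends of that chain, O7 and C4, are the atoms that become bonded. The sulfur-oxygen link is written as a double bond, and the structure carries no formal charges. In the same step, C4-O7 forms, C3-S5 breaks, C2-C3 rises to a double bond, and C4-C2 and S5-O7 each drop to a single bond. The product `[CH2:3]=[CH:2][C@@H:4](C[Si](C)(C)C)[O:7][S:5]C` is a sulfenate ester: O7 now links C4 to S5, which still bears its methyl group; C4 is now the stereocentre, bearing O7, one hydrogen, the trimethylsilylmethyl group and C2; and C3 is now the methylene end of a terminal vinyl group. Both barriers are electronic energies in the gas phase, counted from the reactant at its lowest located minimum, on geometries from B3LYP-D3(BJ)/def2-SVP. This step's barrier reads 13.7 kcal/mol at B3LYP/def2-SVP and 13.5 kcal/mol at B3LYP-D3(BJ)/def2-SVP, a move by -0.2 kcal/mol. In its class, 63 steps computed alike, the same change comes to -0.8 kcal/mol in the median and to between -1.4 kcal/mol and 0.0 kcal/mol in eight of ten: this step lies inside that span. In eight of ten or more of these steps the class's median, added to the barrier at B3LYP/def2-SVP, gave the barrier at B3LYP-D3(BJ)/def2-SVP to within 0.8 kcal/mol: on a next step of the class computed alike allow for that much. For this step the sum is 12.9 kcal/mol and the barrier at B3LYP-D3(BJ)/def2-SVP 13.5 kcal/mol: 0.6 kcal/mol apart, within the allowance; with nothing added the two barriers lie 0.2 kcal/mol apart; this step is one of the 63 steps counted. With the geometries unchanged, a better level, ωB97M-V/def2-TZVP, gives this step a barrier of 25.8 kcal/mol.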